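`C[C@@:4]1(N)C[C@H:3]1[O:1][CH:8]=O`

Let us put the marker on C4-C3, a bond that breaks in what we are about to draw. The molecule on the board is `C[C@@]1(N)C[C@H]1OC=O`, and with labels on the atoms we care about it is written `C[C@:4]1(N)[C@H:3]([O:1][CH:8]=O)[CH2:7]1`. It holds a three-membered ring of carbons. C4, C3 and C7 are its corners. C4 carries a methyl group and an amino group, C7 is a plain methylene, and C3 carries one hydrogen and the oxygen O1. O1 in turn is bonded to C8, the carbon of a formyl group. What hangs on the ring is a formate ester. Now we read the connections as a string: C4 is bonded to C3, C3 to O1, O1 to C8. C8 and C4 stand three bonds apart and have no bond of their own.

What does the first step do with this string of four atoms? In step 1 C4-C8 forms and C4-C3 and C8-O1 break. The molecule that this gives is `C[C@](N)(C=O)CC=O`, with labels `C[C@:4](N)([CH:8]=O)[CH2:7][CH:3]=[O:1]`. We read the change off the drawing. The small ring is open. C4 keeps its methyl group, its amino group and its bond to C7, and it now carries the formyl carbon C8 directly. The formyl group is attached to O1 in the reactant and to C4 in the product. C3-O1 rises to a double bond. C3 is now an aldehyde carbon, held by C7, and C8 is an aldehyde carbon too: the product is a dialdehyde with no ring. No bond to hydrogen changes between the two drawings of this step.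

At the saddle point the reacting atoms C4, C3, O1 and C8 form a ring of four atoms. How long are the three changing bonds in that picture? The optimised structure has 1.90 Å for C4-C3 and 1.82 Å for C8-O1 and 2.18 Å for C4-C8 at the saddle point of step 1. And how much bonding belongs to these lengths? A word on the measure: the bond orders are of Wiberg's kind, in the IAO basis and the charges are IAO charges, at B3LYP-D3(BJ)/def2-SVP on the data set's geometries. On that measure we find C4-C3 with a bond order of 0.37 at the saddle point of step 1, C8-O1 with a bond order of 0.41 and C4-C8 with a bond order of 0.35. The bond that is drawn as the new carbonyl comes in as C3-O1 with a bond order of 1.24.

How high does this four-atom arrangement lie? We write the conventions on the board before any number. All energies here are electronic energies, without zero-point or thermal corrections, at B3LYP-D3/TZVP in the gas phase; a barrier counts from the side before its step, each molecule optimised on its own. A trained classifier tied each saddle point to its reaction in the RGD1 data set, which reports no path followed from any of them at a DFT level; the energies, at B3LYP-D3/TZVP, are the set's own; bond orders and charges are ours, at B3LYP-D3(BJ)/def2-SVP on its geometries. The data set lists step 1 in the opposite direction: there the side told here as the reactant is listed as the product, and the barrier told here is counted from the data set's own energies of the saddle point and of that side. With that said, the calculation gives a barrier of 66.7 kcal/mol for step 1. And where does the dialdehyde lie? We get a reaction energy of -7.9 kcal/mol for step 1. The way back then has a reverse barrier of 74.6 kcal/mol for step 1.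

We want to keep using our labels on the next drawing, and that needs a caution. Our convention, and no finding, settles which of several like atoms carries a label into the next step; apart from that an atom keeps its label through the whole chain.

Now we look at the dialdehyde afresh. C4 is bonded to C8 and to C7, and C7 is bonded to C3. C8 and C3, the two aldehyde carbons, have no bond between them. What does the second step do here? In step 2 C8-C3 forms and C4-C8 and C7-C3 break. That gives two molecules, `C=C(C)N` and `O=CC=O`, with labels `C[C:4](N)=[CH2:7]` and `O=[CH:8][CH:3]=[O:1]`. In the one, C4 holds the methyl group, the amino group and C7, and C4-C7 rises to a double bond. It is an alkene with the amino group on the double bond and a methylene at the other side. In the other molecule C8 and C3 are bonded to each other, each with its hydrogen and its carbonyl oxygen: two aldehyde groups joined carbon to carbon.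

At the saddle point the reacting atoms C8, C3, C7 and C4 form a ring of four atoms. What are the distances in this picture? In the computed geometry we find 1.88 Å for C8-C3 and 2.35 Å for C4-C8 and 1.56 Å for C7-C3 at the saddle point of step 2. How do the bond orders stand beside them? They come out as C8-C3 with a bond order of 0.52, C4-C8 with a bond order of 0.18 and C7-C3 with a bond order of 0.88. Next to these we write C4-C7 with a bond order of 1.04. How high is the barrier here? The computed energies show a barrier of 51.3 kcal/mol for step 2. The two products come with a reaction energy of 23.4 kcal/mol for step 2. The way back has a reverse barrier of 27.9 kcal/mol for step 2.

From the first structure to the last, by the labels: C8-C3 is there at the end and was not at the start; C4-C3, C8-O1 and C7-C3 were there at the start and are not at the end; C4-C8 forms and breaks again on the way.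

What does the profile look like when we lay the two steps end to end on one line? The data set computed each step by itself, as a separate entry. Laying them end to end is our doing: one entry's product is the next entry's reactant, and its energies in the two entries agree within 0.05 kcal/mol. Nothing in the numbers says that a molecule would take this road. With that caveat on the board we mark the levels. On where our line stops: the end of this chain lies 15.5 kcal/mol above the starting molecule. On the summit of the line: the highest point of this chain is the saddle point of step 1, 66.7 kcal/mol above the starting molecule. On the two barriers side by side: the largest barrier, 66.7 kcal/mol, is step 1's, and no rise to a later saddle point is larger: judged by electronic energy, step 1 is the slowest step of this chain. And for the bookkeeping on the common scale: step 2's barrier, 51.3 kcal/mol, is counted from the product of step 1, which lies 7.9 kcal/mol below the starting molecule: so the saddle point of step 2 lies 43.4 kcal/mol above the starting molecule.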